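Nothing here is taken on trust, and the reading starts from the drawings: `N[C:11](=O)[NH:10]N[CH:8]=[O:3]>>N[C:11](=O)[O:3][CH:8]1N[NH:10]1` is the first reaction, and `C[CH2:14][C:6](C)(C[C:5](N)=[O:7])[OH:12]>>C[CH2:14][C:5](N)(C[C:6](C)=[O:12])[OH:7]` is the second reaction.

Start with the first reaction and check what goes in. The left side is an open chain with no ring anywhere. At one end stands an amino group on C11, a carbon that also carries a doubly bound oxygen and N10, which makes a urea unit. N10 is joined to another nitrogen, unlabelled, and that nitrogen carries a formyl group, in which C8 is doubly bound to O3. On the right side O3 now bridges C11 and C8, which gives a carbamate, and C8, N10 and the unlabelled nitrogen make up a three-membered ring.

Each change can be checked bond by bond. N10-C8 forms and closes the ring. C11-O3 forms and ties the formyl oxygen to the carbon of the urea unit. N10-C11 breaks, taking that carbon off N10. C8-O3 drops to a single bond. A sceptic also looks at the hydrogens: the one on C8 stays on C8, the one on N10 stays on N10, and those on the other two nitrogens stay where they are. At the end there are a ring and a carbamate that were absent at the start, and the formyl group and the urea unit are gone. Around the changing bonds, the reacting atoms N10, C8, O3 and C11 form a ring of four atoms at the transition state.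

The level is ωB97M-V/def2-TZVP on geometries from B3LYP-D3(BJ)/def2-SVP in the gas phase throughout; each barrier is counted from the minimum at the reactant end of the path. Temperature 298.15 K; zero-point and thermal terms from a frequency calculation at B3LYP-D3(BJ)/def2-SVP. The barrier of the first reaction, kind by kind, in kcal/mol: 74.0 (electronic energy), 73.2 (with zero-point energy), 72.2 (enthalpy), 75.1 (free energy, harmonic, 1 atm), 74.5 (free energy, low modes after Grimme, 1 M).

The second reaction also starts from an open chain, and it gets the same atom-by-atom check. What goes in is a tertiary alcohol: C6 carries a methyl group, an ethyl group bound through C14, a hydroxyl group made of O12 and H12, and a methylene link. That link runs to C5, the carbon of a primary amide, where O7 is doubly bound and an amino group stands. On the right side C6 is the carbon of a methyl ketone, and C5 carries the ethyl group, the amino group, a hydroxyl group and the methylene link. The ethyl group has changed carbon, and H12 has changed oxygen.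

Again the bonds can be taken one at a time. C14-C5 forms and C6-C14 breaks. O7-H12 forms and O12-H12 breaks. C6-O12 rises to a double bond, and C5-O7 drops to a single bond. At the end there are a ketone and a carbon with a hydroxyl group and an amino group on it, and the tertiary alcohol and the amide are gone. The reacting atoms C14, C6, O12, H12, O7 and C5 form a ring of six atoms at the transition state.

The second reaction's barrier in kcal/mol: electronic energy 77.5; with zero-point energy 73.9; enthalpy 73.7; free energy (harmonic, 1 atm) 74.6; free energy (low modes after Grimme, 1 M) 74.2. A move of the standard state from 1 atm to 1 M changes neither free-energy barrier: one species goes in and one saddle point comes out in each reaction. The low modes' treatment after Grimme moves the first reaction's barrier by -0.6 and the second's by -0.4 kcal/mol in the last step, apart from the standard state.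

Now the two drawings go side by side, and each claim about them can be checked by eye. Neither left side has a ring. A ring stands on the right side of the first reaction alone, and the right side of the second reaction is an open chain again. The first reaction has two carbonyl groups on the left and one on the right, while the second reaction has one on each side. In the drawing of the first reaction a carbonyl carbon changes partner, from nitrogen to oxygen. In the drawing of the second reaction an ethyl carbon changes partner, from one carbon to another. Carbon-carbon bonds form and break in the second reaction alone. The hydrogens stand in different places too: on nitrogen and on the formyl carbon in the first reaction, and on the methyl, ethyl and methylene carbons, the amino nitrogen and the hydroxyl oxygen in the second reaction.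

Among the many contrasts of the two drawings, one can be checked at the changing bonds: one or more of the bonds that form or break in the second reaction end at a hydrogen atom, in the first reaction none does; both start from one molecule and end as one; the two are paired because their electronic barriers lie within 5.0 kcal/mol, their heavy atoms within three, they share no molecule and are not of one class. The second reaction's barrier is the higher by 3.5 kcal/mol in electronic energy; in free energy (low modes after Grimme, 1 M) no more than 1.0 kcal/mol lies between the two. Zero-point energy gives +2.8, the step to enthalpy -0.8, the step to free energy +2.0 and the last step -0.2 kcal/mol to the first reaction's barrier less the second's: in sum +3.8 kcal/mol, from -3.5 kcal/mol in electronic energy to +0.3 kcal/mol in free energy (low modes after Grimme, 1 M); a plus raises the first reaction's barrier against the second's. Of the four steps zero-point energy moves the gap most; in 74 of every 100 pairs of this kind (a hydrogen at the changing bonds in one reaction alone; both from one molecule to one) chosen as this one is, computed alike, in which one step leads at all, the same step leads; zero-point energy and the step to enthalpy pull against each other. With zero-point energy the second reaction's barrier changes by -3.6 and the first reaction's by -0.8 kcal/mol: the lower step is the second reaction's.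

O12-H12, which breaks, is the hydroxyl bond on C6 in the second reaction as drawn. Before anything changes the first reaction has five bonds to hydrogen as drawn, the second thirteen. Above 2,500 cm-1 the first reaction has five modes in the reactant and five at the saddle point, the second thirteen and twelve; in both the first count equals the number of bonds to hydrogen atoms; the second reaction has one such mode fewer at its saddle point and one bond to hydrogen that breaks, O12-H12; the first reaction has none fewer and none that breaks. Of the two zero-point steps the modes above 2,500 cm-1 give -0.3 in the first reaction and -5.6 kcal/mol in the second, the lower in the second reaction; all other modes together give -0.5 in the first and +2.0 kcal/mol in the second. The zero-point step is the lower where a hydrogen is among the atoms whose bonds form or break, as in 79 of 100 pairs of this kind; here every pair of the kind is counted, whichever step leads, and only the two zero-point steps are compared. The modes above 2,500 cm-1 are the stretches of the bonds to hydrogen; in the second reaction the hydrogen whose bond breaks has no such stretch at the saddle point, and that stretch's zero-point energy comes off the barrier; all other modes together close again 2.5 kcal/mol of the gap of 5.3 kcal/mol that the modes above 2,500 cm-1 put between the two zero-point steps.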